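Let me read the structure before anything else. The reactant is `N#[C:7][N:2](N)[NH:1][CH:9]=O`. N2 carries three things: the cyano carbon C7, an amino group, and N1. N1 carries one hydrogen and the formyl carbon C9. C9 has its own hydrogen and a doubly bonded oxygen. C7 is triply bonded to the nitrile nitrogen.

Now the products, `N#[C:7][CH:9]=O` and `[H]/[N:1]=[N:2]\N`. The cyano carbon now sits on the formyl carbon. I take the bonds one at a time. C9-C7 forms. N2-C7 breaks. N1-C9 breaks. N2-N1 rises to a double bond. The amino group stays on N2 and the hydrogen stays on N1. The two carbon groups leave their nitrogens joined to each other, and a triazene fragment remains.

Which atoms take part at the saddle point? C7, N2, N1 and C9. At the saddle point these reacting atoms form a ring of four atoms.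

The saddle point and the minima on both sides were optimised at B3LYP-D3(BJ)/def2-SVP. The other levels are single points on those structures. How high is the barrier, and what does each level say about it? How does the pair of products lie against the reactant? I commit to no answer yet.

A convention before any energy: unless something else is named, an energy here is an electronic energy at B3LYP-D3(BJ)/def2-SVP in the gas phase, and a barrier is counted from the minimum at the reactant end of the path.

Barriers next. In the calculation, keeping the structures of the saddle point and of the minima on both sides as B3LYP-D3(BJ)/def2-SVP gave them, the barrier in electronic energy above the minimum at the reactant end of the path in the gas phase is 72.7 kcal/mol at B3LYP-D3(BJ)/def2-SVP, 73.4 kcal/mol at B3LYP/def2-SVP and 74.7 kcal/mol at M06-2X/def2-TZVP.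

Then the reaction energies, level by level. At the geometry's own level the step has a 20.5 kcal/mol reaction energy in electronic energy between the minima at the two ends of the path at B3LYP-D3(BJ)/def2-SVP in the gas phase. The next level yields a 20.2 kcal/mol reaction energy in electronic energy between the minima at the two ends of the path at B3LYP/def2-SVP//B3LYP-D3(BJ)/def2-SVP in the gas phase. The remaining one yields a 19.8 kcal/mol reaction energy in electronic energy between the minima at the two ends of the path at M06-2X/def2-TZVP//B3LYP-D3(BJ)/def2-SVP in the gas phase.

Now the shifts of the barrier against the geometry's own level, in the same order. For the level lacking the D3 term, in electronic energy in the gas phase, the change from B3LYP-D3(BJ)/def2-SVP to B3LYP/def2-SVP//B3LYP-D3(BJ)/def2-SVP moves the barrier, counted from the minimum at the reactant end of the path, by 0.6 kcal/mol, which counts as about the same. For the other one, in electronic energy in the gas phase, the change from B3LYP-D3(BJ)/def2-SVP to M06-2X/def2-TZVP//B3LYP-D3(BJ)/def2-SVP raises the barrier, counted from the minimum at the reactant end of the path, by 2.0 kcal/mol.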